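`O=Cc1ccc[n:2][c:8]1[N:3]=[N+:5]=[N-:6]`

The bonds at stake are N2-N6, C8-N3, N3-N5 and N5-N6, in the step as drawn: `O=Cc1ccc[n:2][c:8]1[N:3]=[N+:5]=[N-:6]>>O=Cc1ccc[n:2]2[n:6][n:5][n:3][c:8]12`. N2-N6 is the new bond, and it joins the ring nitrogen to the end nitrogen of the azide. The azide is bonded to C8, and C8 is bonded to N2, so the two ends of the new bond are already close neighbours in the connectivity. C8-N3 is a single bond in the azide and a ring bond in the product, where it gains double-bond character. N3-N5 and N5-N6 are drawn double in the azide and stand as ring bonds in the product. Nothing has to be cut outright: the chain of three azide nitrogens stays intact. The aldehyde group is carried along unchanged in the drawing. The product, `O=Cc1cccn2nnnc12`, has a five-membered ring of four nitrogens and one carbon fused to the six-membered ring.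

The step drawn here, read from left to right, is an azide-tetrazole ring closure.

The drawing gives me connections and no energies, so I turn to the calculation with plain questions. How high is the barrier to shutting this ring? Which of the two drawn forms comes out lower in energy at each level? How far does each number differ from one level to the next?

The saddle point and the minima on both sides were optimised at B3LYP-D3(BJ)/def2-SVP, and each other level here is a single point on those geometries. Barriers are counted from the reactant at its lowest located minimum; unless something else is named they are given in electronic energy, in the gas phase, at B3LYP-D3(BJ)/def2-SVP. Closing the ring from the azide takes a barrier of 20.4 kcal/mol in electronic energy above the reactant at its lowest located minimum at B3LYP-D3(BJ)/def2-SVP in the gas phase. The step itself comes with a 2.1 kcal/mol reaction energy in electronic energy between the separate, relaxed molecules of the two sides at B3LYP-D3(BJ)/def2-SVP in the gas phase.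

Now the second level. The single points give a barrier of 18.2 kcal/mol in electronic energy above the reactant at its lowest located minimum at B3LYP/6-31G(d)//B3LYP-D3(BJ)/def2-SVP in the gas phase. For the two sides of the step they give a -0.8 kcal/mol reaction energy in electronic energy between the separate, relaxed molecules of the two sides at B3LYP/6-31G(d)//B3LYP-D3(BJ)/def2-SVP in the gas phase. Going from B3LYP-D3(BJ)/def2-SVP to B3LYP/6-31G(d)//B3LYP-D3(BJ)/def2-SVP, in electronic energy in the gas phase, lowers the barrier, counted from the reactant at its lowest located minimum, by 2.2 kcal/mol.

One level remains. Here the ring closure comes to a barrier of 20.8 kcal/mol in electronic energy above the reactant at its lowest located minimum at ωB97X-D/6-311+G(d,p)//B3LYP-D3(BJ)/def2-SVP in the gas phase. The two sides of the step stand at a -2.5 kcal/mol reaction energy in electronic energy between the separate, relaxed molecules of the two sides at ωB97X-D/6-311+G(d,p)//B3LYP-D3(BJ)/def2-SVP in the gas phase. Going from B3LYP-D3(BJ)/def2-SVP to ωB97X-D/6-311+G(d,p)//B3LYP-D3(BJ)/def2-SVP, in electronic energy in the gas phase, moves the barrier, counted from the reactant at its lowest located minimum, by 0.4 kcal/mol, which counts as about the same.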